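`C[C:4]#[C:1]C.CCC[S:2][OH:3]`

Each carbon of the triple bond, C1 and C4, carries a methyl group, and S2 carries a propyl group and O3, which bears H3: `C[C:4]#[C:1]C.CCC[S:2][OH:3]>>CCC[S@:2](/[C:1](C)=[CH:4]/C)=[O:3]`. As drawn, from left to right, this step is a syn addition of a sulfenic acid to an alkyne over five centres, giving the vinyl sulfoxide. The two reactants are the alkyne `C[C:4]#[C:1]C` and the propyl sulfenic acid `CCC[S:2][OH:3]`; the one product, `C/[CH:4]=[C:1](\C)[S@:2](=[O:3])CCC`, is a vinyl sulfoxide. H3 passes from O3 to C4: O3-H3 breaks and C4-H3 forms. C1-S2 forms as the new bond between the two molecules. The C4-C1 link, drawn triple in the alkyne, is drawn double in the product, and the sulfur-oxygen link, drawn single in the acid, is also drawn double there. In the product, C1 carries S2 and a methyl group, C4 carries the former H3 and a methyl group, and S2 and H3 stand on the same side of the carbon-carbon double bond. S2 is drawn as a stereocentre, with its propyl group, O3 and C1 around it. The geometries come from B3LYP-D3(BJ)/def2-SVP and stay the same at both levels; a reaction energy is the difference between the separate, relaxed molecules of the two sides; all energies are electronic energies in the gas phase. For this step the calculation gives a reaction energy of -24.7 kcal/mol at M06-2X/def2-TZVP and of -28.0 kcal/mol at ωB97M-V/def2-TZVP: a shift of -3.3 kcal/mol. Within the class, over 289 counted steps, shifts run from -3.4 kcal/mol to -2.6 kcal/mol in eight cases of ten, with a median of -2.9 kcal/mol; this step is among those counted and lies inside that span. As to a further step of the class, the reaction energy at ωB97M-V/def2-TZVP is estimated as the one at M06-2X/def2-TZVP less 2.9 kcal/mol, usually to within 0.5 kcal/mol (how far that span reaches from its median); the margin is on the shift between the two levels alone, not on how accurate either level is. Worked on this step, -24.7 kcal/mol less 2.9 kcal/mol makes -27.6 kcal/mol, where ωB97M-V/def2-TZVP gives -28.0 kcal/mol; the two values lie 0.4 kcal/mol apart, inside the margin.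

How often such an estimate holds was counted on some computed cases of the class; for further cases it may hold less often.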